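Let me read the drawing before anything else. The step is `CC(=O)O[C:7](=[CH2:6])[CH-:2][N+:5](C)=[CH2:9]>>CC(=O)O[C:7]1=[CH:2][N:5](C)[CH2:9][CH2:6]1`. C7 carries the acetoxy group through its oxygen. C7 is double-bonded to C6, a methylene end. C7 is also bonded to C2. C2 has one hydrogen and the formal minus charge. C2 is bonded to N5, which has the formal plus charge and a methyl group. N5 is double-bonded to C9, the other methylene end. So the chain runs C6, C7, C2, N5, C9, with a methylene carbon at each end.

Now the right-hand side. C9-C6 forms. C2-C7 rises to a double bond. N5-C9 drops to a single bond, and C7-C6 drops to a single bond. The formal charges on C2 and N5 are gone. The product as drawn has a five-membered ring, with the acetoxy group still on C7.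

As drawn, from left to right, this step is a 1,5-electrocyclisation of a C-vinyl azomethine ylide.

I have the bonds. Four things stay open. How high is the barrier? From where do I count it? How far does the number move when I change the level and keep the geometries? And how far when I change the medium?

I need an energy now. Energies are given in electronic energy at ωB97M-V/def2-TZVP//B3LYP-D3(BJ)/def2-SVP in the gas phase, unless something else is named, and a barrier is counted from the reactant at its lowest located minimum. For this closure I write down a barrier in electronic energy above the reactant at its lowest located minimum at ωB97M-V/def2-TZVP//B3LYP-D3(BJ)/def2-SVP in the gas phase that comes to 8.9 kcal/mol.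

Next, the starting point. One molecule stands on the left, so I have no separated partners to count from. I take the minimum at the reactant end of the path as a starting point of its own. The same saddle point then shows a barrier in electronic energy above the minimum at the reactant end of the path at ωB97M-V/def2-TZVP//B3LYP-D3(BJ)/def2-SVP in the gas phase that comes to 10.1 kcal/mol.

Now the level, with the structures left alone. With the saddle point and the minima on both sides kept as optimised at B3LYP-D3(BJ)/def2-SVP, the barrier in electronic energy above the reactant at its lowest located minimum in the gas phase comes to 10.7 kcal/mol at B3LYP-D3(BJ)/def2-SVP, 9.4 kcal/mol at B3LYP/6-31G(d), 9.7 kcal/mol at B3LYP-D3(BJ)/6-31G(d), 11.2 kcal/mol at M06-2X/def2-TZVP and 8.9 kcal/mol at ωB97M-V/def2-TZVP. I set two of these against the level of the geometries. I take one of them: in electronic energy in the gas phase, the change from B3LYP-D3(BJ)/def2-SVP to B3LYP/6-31G(d)//B3LYP-D3(BJ)/def2-SVP lowers the barrier, counted from the reactant at its lowest located minimum, by 1.3 kcal/mol. For the other, in electronic energy in the gas phase, the change from B3LYP-D3(BJ)/def2-SVP to M06-2X/def2-TZVP//B3LYP-D3(BJ)/def2-SVP moves the barrier, counted from the reactant at its lowest located minimum, by 0.5 kcal/mol, which counts as about the same.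

The medium comes last, with two continuum models for each of two solvents. I begin with the first solvent: going from the gas phase to a conductor-like polarizable continuum model of acetonitrile at B3LYP-D3(BJ)/def2-SVP, in electronic energy, moves the barrier, counted from the reactant at its lowest located minimum, by 0.6 kcal/mol, which counts as about the same. With its other model, going from the gas phase to the SMD (solvation model based on density) continuum model of acetonitrile at B3LYP-D3(BJ)/def2-SVP, in electronic energy, moves the barrier, counted from the reactant at its lowest located minimum, by 0.3 kcal/mol, which counts as about the same. I move to the second solvent: going from the gas phase to a conductor-like polarizable continuum model of toluene at B3LYP-D3(BJ)/def2-SVP, in electronic energy, moves the barrier, counted from the reactant at its lowest located minimum, by 0.3 kcal/mol, which counts as about the same. With its other model, going from the gas phase to the SMD (solvation model based on density) continuum model of toluene at B3LYP-D3(BJ)/def2-SVP, in electronic energy, moves the barrier, counted from the reactant at its lowest located minimum, by 0.1 kcal/mol, which counts as about the same.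

That leaves where the step leads. The closure has a reaction energy of -37.3 kcal/mol in electronic energy between the minima at the two ends of the path at B3LYP-D3(BJ)/def2-SVP in the gas phase. The path shows a reaction energy of -42.2 kcal/mol in electronic energy between the minima at the two ends of the path at ωB97M-V/def2-TZVP//B3LYP-D3(BJ)/def2-SVP in the gas phase.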